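`CC[C:2](=[O:3])/[C:9](c1ccccn1)=[C:7](/C)[O:4][SiH3:6]`

You asked: when the ring on C9 is swapped for another, how high is the barrier for the silyl group to move from O4 to O3, and which other quantities change from one ring to the next?

Let us start with the drawing, as you would at the board. Take the 2-pyridyl member, `CC[C:2](=[O:3])/[C:9](c1ccccn1)=[C:7](/C)[O:4][SiH3:6]`. O4 carries the silyl group, whose silicon is Si6, and O4 is bonded to C7. C7 also carries a methyl group and is double-bonded to C9. C9 carries the ring and is bonded to C2. C2 carries an ethyl group and is double-bonded to O3. Read along the chain O3, C2, C9, C7, O4, and you go from a carbonyl oxygen at one end to the oxygen holding the silyl group at the other, with the ring on the middle carbon.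

Now look at the other side of the arrow. The product is `CC/[C:2]([O:3][SiH3:6])=[C:9](/[C:7](C)=[O:4])c1ccccn1`, where the silyl group stands on O3 and C7 carries a carbonyl oxygen. The whole change, with its labels, is `CC[C:2](=[O:3])/[C:9](c1ccccn1)=[C:7](/C)[O:4][SiH3:6]>>CC/[C:2]([O:3][SiH3:6])=[C:9](\c1ccccn1)[C:7](C)=[O:4]`. Four members share this change. O3-Si6 forms and O4-Si6 breaks. C2-C9 rises to a double bond, and C7-O4 rises to a double bond. O3-C2 drops to a single bond, and C9-C7 drops to a single bond.

What differs is the group on C9, and nothing else. Besides the 2-pyridyl member there are the 4-pyridyl member, `CC[C:2](=[O:3])/[C:9](=[C:7](/C)[O:4][SiH3:6])c1ccncc1`, the 2-furyl member, `CC[C:2](=[O:3])/[C:9](=[C:7](/C)[O:4][SiH3:6])c1ccco1`, and the 3-pyridyl member, `CC[C:2](=[O:3])/[C:9](=[C:7](/C)[O:4][SiH3:6])c1cccnc1`. The three pyridyl groups are rings of six atoms holding one nitrogen, and the 2-furyl group is a ring of five atoms holding one oxygen. Each ring is joined to C9 through a ring carbon. In the 2-pyridyl and 2-furyl members, the ring's nitrogen or oxygen is bonded directly to that carbon. In the 3-pyridyl member one ring carbon lies between them, and in the 4-pyridyl member the nitrogen stands opposite that carbon. The ring has no bond of its own to O3, O4 or Si6.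

Before any number, let us see what a forecaster made of these drawings alone. The forecaster reasoned that the ring could reach the silicon only through its push or pull on the π system feeding the two oxygens. The forecaster pictured the bridging silicon as partly positive and in want of two good donor oxygens. The forecaster reasoned that a ring pushing density in would lower the barrier, and that a ring pulling density out would raise it. The forecaster expected that the 2-furyl member would have the lowest barrier, because its ring oxygen should push density into C9 and onward. The forecaster judged all three pyridyl groups to be acceptors, graded by how strongly the nitrogen could pull density from the ring position on C9. The forecaster reasoned that the 3-pyridyl group would pull only inductively and would sit just above the 2-furyl member. The forecaster thought that the 2-pyridyl and 4-pyridyl groups would exert the full withdrawal. The forecaster judged that the 4-pyridyl group would be the strongest deactivator of the oxygens. The forecaster argued that the nitrogen lone pair of the 2-pyridyl group would lie close to O3 or O4 and would twist the ring slightly, but was mistaken about that closeness: in the shape needed for the silyl group to move, both oxygens point away from the ring. On the forecaster's premise, that twist should weaken the pull and should leave the 2-pyridyl member between the 3-pyridyl and 4-pyridyl members.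

Now we can put heights on the picture. One convention comes along with them: energies are given in electronic energy at ωB97M-V/def2-TZVP//B3LYP-D3(BJ)/def2-SVP in the gas phase, unless something else is named, and a barrier is counted from the reactant at its lowest located minimum.

Turning to the four barriers, the blind forecast that the barriers would rise in the order the 2-furyl member, the 3-pyridyl member, the 2-pyridyl member and the 4-pyridyl member holds as far as the calculation tells them apart: in rising order of the barrier in electronic energy above the reactant at its lowest located minimum at ωB97M-V/def2-TZVP//B3LYP-D3(BJ)/def2-SVP in the gas phase: the 2-furyl member, 3.6 kcal/mol; the 2-pyridyl member, 4.9 kcal/mol, and the 3-pyridyl member, 4.9 kcal/mol, and the 4-pyridyl member, 5.1 kcal/mol, about the same.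

The calculation finds a range of 1.5 kcal/mol between the lowest and the highest value of the barrier in electronic energy above the reactant at its lowest located minimum at ωB97M-V/def2-TZVP//B3LYP-D3(BJ)/def2-SVP in the gas phase in the series. A second yardstick shows a range of 0.6 kcal/mol between the lowest and the highest value of the barrier in electronic energy above the reactant at its lowest located minimum at B3LYP-D3(BJ)/def2-SVP in the gas phase in the series.

Now for your second question, taking one quantity at a time. What about the energy between the two sides of the arrow? In rising order of the reaction energy in electronic energy between the separate, relaxed molecules of the two sides at ωB97M-V/def2-TZVP//B3LYP-D3(BJ)/def2-SVP in the gas phase: the 2-furyl member, -0.1 kcal/mol, and the 2-pyridyl member, 0.0 kcal/mol, and the 4-pyridyl member, 0.1 kcal/mol, and the 3-pyridyl member, 0.2 kcal/mol, about the same.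

Next comes the geometry at the saddle point. How far does the silicon stand from each oxygen? O3-Si6 at the transition state of the 2-pyridyl member, 1.89 Å, and O4-Si6, 1.89 Å, are about the same, and O3-Si6 at the transition state of the 4-pyridyl member, 1.89 Å, and O4-Si6, 1.89 Å, are about the same. O3-Si6 at the transition state of the 2-furyl member, 1.90 Å, and O4-Si6, 1.90 Å, are about the same, while O3-Si6 at the transition state of the 3-pyridyl member, 1.89 Å, and O4-Si6, 1.89 Å, are about the same.

Lengths are one measure of a saddle point, and bond orders are another. For the second measure, by bond order is meant the Wiberg bond order in the IAO basis, at B3LYP-D3(BJ)/def2-SVP. Here are the two silicon-oxygen bonds, one member at a time. O3-Si6 stands at 55% of its change in bond order at the transition state of the 2-pyridyl member, and O4-Si6 stands at 38% of its change in bond order. Then comes the 4-pyridyl ring: O3-Si6 stands at 58% of its change in bond order at the transition state of the 4-pyridyl member, and O4-Si6 stands at 39% of its change in bond order. With the furan ring on C9, O3-Si6 stands at 57% of its change in bond order at the transition state of the 2-furyl member, and O4-Si6 stands at 41% of its change in bond order. Then comes the 3-pyridyl ring: O3-Si6 stands at 58% of its change in bond order at the transition state of the 3-pyridyl member, and O4-Si6 stands at 40% of its change in bond order. The transition state is central in all four members.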